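Start with what hangs on the reacting atoms in `CS[C:4](=[S:2])[O:9][CH2:8]/[CH:3]=[CH:6]/c1ccccn1`. C4 is a thiocarbonyl carbon: it holds a methylthio group, a double bond to S2 and a single bond to O9. O9 is bonded to the methylene carbon C8, C8 is joined to C3, and C3 carries a trans double bond to C6. C6 bears one hydrogen and a pyridine ring, attached through the ring carbon next to the nitrogen. The right-hand side of the drawing is `CS[C:4]([S:2][C@H:6](c1ccccn1)[CH:3]=[CH2:8])=[O:9]`. As drawn, from left to right, this step is a [3,3] rearrangement of an O-allylic thiono compound to the S-allylic thiolo compound, drawn as one step. On the product side, S2-C6 is a new bond and O9-C8 is gone. S2 now links C4 and C6. C4-O9 rises to a double bond and S2-C4 drops to a single bond. C4 is now a carbonyl carbon with two sulfur atoms on it. C8-C3 rises to a double bond and C3-C6 drops to a single bond. C8 is now the methylene end of a vinyl group on C6. C6 starts as an alkene carbon and ends as a stereocentre, drawn as one hand. Electronic energies in the gas phase are used throughout; a reaction energy is the difference between the reactant and the product, each at its lowest located minimum; the two levels differ in how the energy is computed, not in the structures: the geometries are those of B3LYP-D3(BJ)/def2-SVP. The reaction energy of this step is -6.9 kcal/mol at B3LYP-D3(BJ)/def2-SVP, -9.2 kcal/mol at B3LYP-D3(BJ)/def2-TZVP; the shift is -2.3 kcal/mol. Among the 367 steps counted for this class, shifts run from -2.7 kcal/mol to -1.8 kcal/mol in eight cases of ten, with a median of -2.3 kcal/mol; this step is among those counted and lies inside that span. Given a further step of the class, the estimate of the reaction energy at B3LYP-D3(BJ)/def2-TZVP is the value at B3LYP-D3(BJ)/def2-SVP less 2.3 kcal/mol; 0.5 kcal/mol is the margin, that span's farthest reach from its median; such a margin covers the move from one level to the other and says nothing of the error left at the second. Worked on this step, -6.9 kcal/mol less 2.3 kcal/mol makes -9.2 kcal/mol: the value at B3LYP-D3(BJ)/def2-TZVP, to the tenth; taken over unchanged, the value at B3LYP-D3(BJ)/def2-SVP would lie 2.3 kcal/mol from the one at B3LYP-D3(BJ)/def2-TZVP.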